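`Cc1ccncc1-c1cc[n:4][c:6]2c1c[n:3][n:9]2-[c:8]1[cH:5]ccc(F)[c:7]1O[CH3:1]`

The molecule has a fused bicycle at its centre, a six-membered ring sharing an edge with a five-membered ring. A pyridine ring with a methyl group is joined by a single bond to a carbon of the six-membered ring, and a benzene ring with a methoxy group and a fluorine is joined to N9 of the five-membered ring: `Cc1ccncc1-c1cc[n:4][c:6]2c1c[n:3][n:9]2-[c:8]1[cH:5]ccc(F)[c:7]1O[CH3:1]`. The moving part is N9-C8, the bond between the five-membered ring and the benzene ring. What happens here is a biaryl-type turn through the plane. Of the four atoms beside the axis, N3 is bare, C6 belongs to a fused ring, C5 bears a hydrogen and C7 bears a methoxy group. Going through the plane brings C6 past C5 and N3 past C7. The source of the structures and energies is the neural network potential OrbMol v2.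

The forecaster began from the five-membered ring, reasoning that the outward splay of its angles kept the contacts around N9-C8 milder than those in a biphenyl and that the flat form was unlikely to cost much. On one edge the forecaster saw H5 on C5 pointing toward N4 beyond C6, and judged this a weak, attractive contact that rewarded flatness, with conjugation between the aryl ring and the bicycle adding to it. On the other edge the forecaster saw the methoxy oxygen on C7 meeting the lone pair of N3, and took that repulsion as the main penalty of the flat form. The methoxy group also looked crowded between the bicycle and the fluorine, which suggested to the forecaster that it sat rotated out of the aryl plane, with its methyl free to swing H1 toward N3 for a little electrostatic relief, although the oxygen lone pairs still faced the nitrogen. Weighing these contacts, the forecaster settled on a minimum twisted less than an ordinary ortho-substituted biaryl, held back by the attraction between H5 and N4. The flat form was then pictured as a low saddle, its repulsion at N3 only partly offset by conjugation and the hydrogen contact, and the forecaster committed to a low barrier.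

The potential imitates ωB97M-V with def2-TZVPD. The geometry comes first. The angle between the two ring planes reads 4° in the transition structure, against about 55° at the start and about 60° at the end. The guess for the twist at the start, 45°, lay about 10° too narrow. The dihedral angle C6-N9-C8-C7 is 176° in the transition structure. At the saddle point, where C6 meets C5, N4···H5 is down to 2.15 Å. At the transition state, where N3 meets C7, N3···H1 is down to 2.61 Å. N9-C8 is 1.42 Å at all three points. At the transition state the angle N9-C8-C5 comes to 119°; it is 120° at the start and 120° at the end. Energies are gas-phase electronic energy, counted from the first minimum. The path opens with a climb of 5.3 kcal/mol to the saddle point. The path began from a single starting conformer. The end lies 1.6 kcal/mol above the start, which leaves a return barrier of 3.7 kcal/mol. The passage with C6 facing C7 was not computed. The guess for the barrier, 2.0 kcal/mol, came out 3.3 kcal/mol too low.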